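In the ketene `O=[C:9]=[CH:3]Br`, bromine sits on C3, which is doubly bonded to C9, and C9 in turn carries the ketene oxygen. In the aldehyde `[O:8]=[CH:2]CC1CCCC1`, C2 carries one hydrogen and a methylene group that leads on to a cyclopentane ring, and C2 is doubly bonded to O8. The product `O=[C:9]1[O:8][C@H:2](CC2CCCC2)[C@H:3]1Br` is drawn with a four-membered ring. That ring holds C9, C3, C2 and O8, with the bromine still on C3 and the cyclopentylmethyl group still on C2. The new bonds are C3-C2 and C9-O8, and C3-C9 and C2-O8 each drops to a single bond.

What do these structures lead one to expect? The forecaster reasoned that C9 was the strongly electrophilic site and that O8 was the nucleophilic end of the aldehyde. It reasoned that O8 should therefore attack C9 first, so that C9-O8 would change before C3-C2. It reasoned that this attack would develop zwitterionic character, stabilised by the bromine on C3 and by the alkyl group on C2. The forecaster expected C3-C2 to lag because both of its carbons would be encumbered by a substituent and because the closure would need an orthogonal approach. The forecaster pictured a path in two stages, with the closure of C3-C2 completed in a distinct phase beyond the saddle point. The forecaster judged that the saddle point would be central, since the carbon-oxygen bond would be partly formed and the ketene only slightly bent. The forecaster expected a barrier shaped by two opposing influences: an unactivated aliphatic aldehyde should slow the addition, and bromine should activate the ketene.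

The calculation can now be followed from the reactant end of the path to the product end. What follows is electronic energy at B3LYP-D3(BJ)/def2-SVP in the gas phase wherever nothing else is named, with each barrier counted from the complex of the two partners. The bond orders are of Wiberg's kind, in the IAO basis.

Where do the two reacting pairs of atoms stand near the reactant end of the stretch? At 2% of the stretch of the path in which the bonds change the electronic energy at B3LYP-D3(BJ)/def2-SVP in the gas phase is 11.7 kcal/mol above the complex of the two partners, with C3-C2 at 2.71 Å (bond order 0.03), C9-O8 at 2.24 Å (0.09).

The next question is where the saddle point lies. The transition state lies at 31% of the stretch of the path in which the bonds change. As for the position of the saddle point, the blind forecast that the transition state would be central does not hold: judged by how far the bond changes have come, the transition state is early.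

How high is the saddle point? The calculation gives a barrier in electronic energy above the complex of the two partners at B3LYP-D3(BJ)/def2-SVP in the gas phase that comes to 20.8 kcal/mol. Beside it stands a barrier in electronic energy above the complex of the two partners at ωB97M-V/def2-TZVP//B3LYP-D3(BJ)/def2-SVP in the gas phase that comes to 22.6 kcal/mol. On the height of the barrier, the blind forecast of 22.0 kcal/mol for the barrier in electronic energy above the complex of the two partners at B3LYP-D3(BJ)/def2-SVP in the gas phase was 1.2 kcal/mol too high, which counts as a hit.

What do the two reacting pairs of atoms look like beyond the saddle point, on the way to the product end? At 50% of the stretch of the path in which the bonds change the electronic energy at B3LYP-D3(BJ)/def2-SVP in the gas phase is 15.9 kcal/mol above the complex of the two partners, with C3-C2 at 2.14 Å (bond order 0.59), C9-O8 at 1.47 Å (0.81).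

Do the two new bonds change together or one after the other? C9-O8 reaches half of its change at 33% of the stretch of the path in which the bonds change; C3-C2 reaches half of its change at 43% of that stretch. The blind forecast that C9-O8 would change before C3-C2 along the path has the numbers leaning in its favour: they put C9-O8 ahead, though not by enough on every measure for a firm call. The forecast that the path would run in two stages does not hold: along the path the bonds change in one stage.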